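In `COC(=O)[C@:7]12[C@@H](C)[C@H](C=O)[C@H:4]([CH:9]=[CH:5]1)[O:1][C:3]2=O>>COC(=O)[C:7]1=[CH:5][CH:9]=[CH:4][C@@H](C=O)[C@@H]1C.O=[C:3]=[O:1]`, the bonds to be broken are C7-C3 and C4-O1.

As drawn, from left to right, this step is a retro-Diels-Alder loss of carbon dioxide from the bicyclic adduct of a 2-pyrone and an alkene.

What is the molecule on the left? `COC(=O)[C@:7]12[CH:5]=[CH:9][C@H:4]([O:1][C:3]1=O)[C@@H](C=O)[C@@H]2C` is a bicycle with C7 and C4 as its bridgeheads. Three bridges of two atoms each run between them. One is C5 and C9, joined by a double bond, with C5 on C7 and C9 on C4. The second is the cyclic ester link, with O1 on C4 and the carbonyl carbon C3 on C7. The third is a pair of bonded, unlabelled ring carbons: the one on C7 bears a methyl group, and the one on C4 bears an aldehyde group.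

What sits on the bridgeheads beyond these bridges? C7 carries a methyl ester group, and C4 carries one hydrogen.

What stands on the right? There are two molecules. `COC(=O)[C:7]1=[CH:5][CH:9]=[CH:4][C@@H](C=O)[C@@H]1C` is a six-membered carbon ring made of C7, C5, C9, C4 and the two unlabelled carbons. `O=[C:3]=[O:1]` is carbon dioxide, built from C3, O1 and the carbonyl oxygen of C3.

Is a bond made between atoms that stood apart? None is; the remaining changes lie between atoms already bonded. C7-C5 rises to a double bond, and C9-C4 rises to a double bond. C5-C9 drops to a single bond. O1-C3 rises to a double bond.

Where does the ester group stand on the right? The new ring holds a diene running from C7 to C4, and the ester group sits on C7, at one end of it.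

Reaction energies are differences between the separate, relaxed molecules of the two sides; both levels are run on one set of geometries, from B3LYP-D3(BJ)/def2-SVP; electronic energies in the gas phase are used throughout.

The reaction energy of this step is -17.3 kcal/mol at B3LYP/def2-SVP, -10.3 kcal/mol at B3LYP-D3(BJ)/def2-SVP; that is a shift of +7.0 kcal/mol.

For this class (384 counted steps), the median shift is +6.2 kcal/mol, with eight of ten between +5.5 kcal/mol and +7.2 kcal/mol; among those counted, this step lies inside that span.

On a further step of the class, add 6.2 kcal/mol to the value at B3LYP/def2-SVP, and the result estimates its reaction energy at B3LYP-D3(BJ)/def2-SVP, usually to within 1.0 kcal/mol, as far as that span reaches from the median; it is the shift's spread that the margin measures: how near either level comes to the true value is another matter.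

For this step the rule yields -17.3 kcal/mol plus 6.2 kcal/mol, that is -11.1 kcal/mol; at B3LYP-D3(BJ)/def2-SVP the calculation gives -10.3 kcal/mol, a gap of 0.8 kcal/mol, inside the margin.

How often such an estimate holds was counted on some computed cases of the class; for further cases it may hold less often.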